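For the reaction `C[C@@:3]12OC[C@@H:6]1[CH2:4]2>>C[C:3]1=[CH:4][CH2:6]CO1`, which bonds change and in what sequence, where does the transition state lie, and how high is the barrier?

The methyl group and the ring oxygen both sit on C3, which is also bonded to C4 and C6. C4 carries H4 and a second hydrogen. C6 carries one hydrogen and a methylene group that is joined to the oxygen. C3, C4 and C6 form a three-membered ring. C3, the oxygen, the methylene carbon and C6 form a four-membered ring, and the two rings share the C3-C6 edge.

Comparing the two sides of the reaction, two bonds break, C3-C6 and C4-H4. One bond forms, C6-H4, and C3-C4 rises to a double bond. The drawn product has a single ring of five members: C3, C4, C6, the methylene carbon and the oxygen. The oxygen stays bonded to C3 and to the methylene carbon, and the methyl group stays on C3. C6 ends with two hydrogens, and C4 keeps one.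

From these structures one would expect the groups on C3 to set the course of the step. The forecaster reasoned that the oxygen lone pair and the methyl group should stabilize the character developing at C3, so C3-C6 should give way first and comparatively easily. It reasoned that C6 would be a less stabilized secondary center and that the hydrogen shift would quench it. The forecaster thought that a hydrogen migrating to a center not yet fully developed would be unfavorable. H4 was expected to stay on C4 until C3-C6 was largely broken, and it would then transfer in a second stage of the same path through one transition state. The forecaster concluded that this transition state should sit late, with H4 in flight and C3-C6 already long. For the height, the forecaster reasoned that a plain hydrogen shift in a three-membered ring would be very costly. It expected the unfolding of the fused rings and the oxygen at C3 to reduce that cost.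

Now the calculation. Unless something else is named, an energy here is an electronic energy at B3LYP-D3(BJ)/def2-SVP in the gas phase, and a barrier is counted from the minimum at the reactant end of the path. Bond orders are Wiberg bond orders in the IAO basis.

One place to look is the set of atoms C4, H4 and C6, with C3-C6 beside them. At 3% of the stretch of the path in which the bonds change the electronic energy at B3LYP-D3(BJ)/def2-SVP in the gas phase is 54.5 kcal/mol above the minimum at the reactant end of the path, with C6-H4 at 1.59 Å (bond order 0.12), C4-H4 at 1.14 Å (0.81), C3-C6 at 1.50 Å (0.95).

Where does the transition state lie? The transition state comes at 19% of the stretch of the path in which the bonds change. At 19% of the stretch of the path in which the bonds change the electronic energy at B3LYP-D3(BJ)/def2-SVP in the gas phase is 67.4 kcal/mol above the minimum at the reactant end of the path, with C6-H4 at 1.21 Å (bond order 0.57), C4-H4 at 1.43 Å (0.34), C3-C6 at 1.54 Å (0.87). As for its place on the path, the blind forecast that the transition state would be late does not hold: judged by how far the bond changes have come, the transition state is central.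

How high is this saddle point? The top of the path carries a barrier of 67.4 kcal/mol in electronic energy above the minimum at the reactant end of the path at B3LYP-D3(BJ)/def2-SVP in the gas phase. Beside it stands a barrier of 65.0 kcal/mol in electronic energy above the minimum at the reactant end of the path at ωB97M-V/def2-TZVP//B3LYP-D3(BJ)/def2-SVP in the gas phase. The blind forecast of 42.0 kcal/mol for the barrier in electronic energy above the minimum at the reactant end of the path at B3LYP-D3(BJ)/def2-SVP in the gas phase came out 25.4 kcal/mol too low.

Do the bonds change together or one after the other? The bonds to compare now are C4-H4 and C3-C6. C4-H4 reaches half of its change at 15% of the stretch of the path in which the bonds change, and C3-C6 reaches half of its change at 70% of that stretch. Along the path C6-H4 changes before C3-C6. Turning to the sequence of the breaking bonds, the blind forecast that C3-C6 would change before C4-H4 along the path does not hold: along the path C3-C6 lags behind C4-H4. The forecast that the path would run in two stages holds: the path runs in two stages through a single transition state, with no minimum between them.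

The eye then goes back to C3-C6, the bond shared by the two rings of the reactant, and to the distances of H4 from C4 and C6. At 51% of the stretch of the path in which the bonds change the electronic energy at B3LYP-D3(BJ)/def2-SVP in the gas phase is 62.7 kcal/mol above the minimum at the reactant end of the path, with C6-H4 at 1.10 Å (bond order 0.91), C4-H4 at 2.10 Å (0.03), C3-C6 at 1.71 Å (0.66). At 51% of that stretch the path is not yet at its end: the energy there lies 97.6 kcal/mol above the minimum at the product end of the path. The step as a whole comes with a -34.9 kcal/mol reaction energy in electronic energy between the minima at the two ends of the path at B3LYP-D3(BJ)/def2-SVP in the gas phase.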